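The task is to follow this step from the reactant end of its path to the product end, and to state where its transition state lies and how high it stands.

At the reactant end stands the left side of the reaction `Cc1cccc([S@@H+:1][Si-:3](C)C)c1>>Cc1cccc([S:1][SiH:3](C)C)c1`. As drawn, from left to right, this step is a shift of a hydrogen from sulfur to silicon in the Lewis adduct of a silylene with a single thiol molecule, the second half of the insertion into the S-H bond, computed in the gas phase.

On the left side, a six-membered ring carries a methyl group and, meta to it, the sulfur atom S1. S1 has three bonds, to the ring, to H1 and to Si3, and bears a formal positive charge. Si3 has three bonds too, to S1 and to two methyl groups, and bears a formal negative charge. On the right side both formal charges are gone. S1 has two bonds there, to the ring and to Si3, and Si3 has four, to S1, to the former H1 and to the two methyl groups. Reading the two sides against each other, Si3-H1 forms and S1-H1 breaks, so H1 passes from sulfur to silicon. The Si3-S1 bond is drawn single on both sides. The ring and every methyl group are drawn alike on both sides as well.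

What remains open is where on the path the transition state lies, how far the changing bonds have come there, and how high the barrier is.

The setting, unless another is named: electronic energy, B3LYP-D3(BJ)/def2-SVP, the gas phase, with a barrier measured from the minimum at the reactant end of the path. Bond orders are Wiberg bond orders in the IAO basis. The atoms to look at are H1 and its two neighbours, S1 and Si3. 2% of the way along the stretch of the path in which the bonds change, the electronic energy at B3LYP-D3(BJ)/def2-SVP in the gas phase lies 4.6 kcal/mol above the minimum at the reactant end of the path; Si3-H1 measures 2.43 Å (bond order 0.06), S1-H1 measures 1.36 Å (0.91).

The path runs in one stage. Where does the transition state lie? The transition state comes at 65% of the stretch of the path in which the bonds change. What do Si3-H1 and S1-H1 look like at that point? 65% of the way along the stretch of the path in which the bonds change, the electronic energy at B3LYP-D3(BJ)/def2-SVP in the gas phase lies 6.2 kcal/mol above the minimum at the reactant end of the path; Si3-H1 measures 1.71 Å (bond order 0.49), S1-H1 measures 1.60 Å (0.47). How far have the bond changes come there? Judged by how far the bond changes have come at the transition state, 54% on average (under 40% early, over 60% late), the transition state is central; the per cent of the stretch says where it lies on the way, which is another measure.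

How high does the transition state stand? In the calculation, the climb comes out as a 6.2 kcal/mol barrier above the minimum at the reactant end of the path, in electronic energy at B3LYP-D3(BJ)/def2-SVP in the gas phase. Beside it stands an 11.2 kcal/mol barrier above the minimum at the reactant end of the path, in electronic energy at ωB97M-V/def2-TZVP//B3LYP-D3(BJ)/def2-SVP in the gas phase.

The next point to look at again concerns Si3-H1 and S1-H1. 75% of the way along the stretch of the path in which the bonds change, the electronic energy at B3LYP-D3(BJ)/def2-SVP in the gas phase lies 5.6 kcal/mol above the minimum at the reactant end of the path; Si3-H1 measures 1.61 Å (bond order 0.63), S1-H1 measures 1.74 Å (0.32). The point at 75% of that stretch is not the path's end: its energy stands 61.0 kcal/mol above the minimum at the product end of the path. The calculation gives a -55.4 kcal/mol reaction energy between the minima at the two ends of the path, in electronic energy at B3LYP-D3(BJ)/def2-SVP in the gas phase.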